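A: On seeing `c1(ccccc1)Nc1c([CH:1]=[O:11])c(c2cc(Cl)ccc2o1)=O.[C:6]([C@H]1[N:3](CCC1)/[CH:4]=[CH:7]/C)([OH:8])=O>>[CH:4](/[C@@H:7]([C@H:1]([OH:11])c1c(Nc2ccccc2)oc2c(c1=O)cc(Cl)cc2)C)=[N+:3]1/[C@H]([C:6](=O)[O-:8])CCC1`, the forecaster thought of one closed event linking the acid, the aldehyde oxygen and the enamine. The change drawn is an addition of a proline enamine to an aldehyde.

B: What changes as drawn?

A: C1-C7 forms, O11-H8 forms and H8-O8 breaks. In the product, O11 bears the former H8, N3 carries the positive charge and O8 the negative one.

B: What did the forecaster make of the aldehyde?

A: The forecaster reasoned that the anilino nitrogen would donate through the ring toward the formyl group. That donation should lower its electrophilicity somewhat. An internal contact from the anilino hydrogen could polarise the aldehyde and partly offset it.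

B: And for the height of the barrier?

A: The forecaster argued that the contact from acid to aldehyde would pull the transition state beneath the intrinsic barrier. Dispersion between the two fragments should add to that pull. It expected association of the two molecules to offset a share of the intrinsic climb.

B: What about the geometry at the transition state?

A: The forecaster reasoned that a good enamine donor and an assisting proton transfer should give a fairly advanced but partial carbon-carbon bond. It expected O11 to become strongly basic as that bond formed. That should place the proton slightly past the midpoint, closer to O11.

B: Now to the numbers. What kind of calculation stands behind them?

A: The origin of both energies and geometries is a neural network potential, OrbMol v2. Throughout, values are gas-phase electronic energy, measured from the separate molecules. A single initial conformer stands behind the barrier.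

B: How high is the step, then?

A: The calculation finds a 10.4 kcal/mol barrier for this step. The blind guess of 4.0 kcal/mol for the barrier was 6.4 kcal/mol too low.

B: And the energy between the two sides?

A: The step comes with a -5.8 kcal/mol reaction energy, between the isolated, relaxed molecules of both sides.

B: Now the carbon-carbon bond at the saddle point.

A: The optimised structure shows C1-C7 of length 1.99 Å at the saddle. The guess of 1.95 Å for C1-C7 proved 0.04 Å too short. In the product that bond shows a C1-C7 distance of 1.58 Å at the end of the path.

B: How far have the bonds around it changed?

A: Bond orders are Wiberg's, computed with GFN2-xTB. The saddle point carries C1-C7 with a bond order of 0.46 in the transition structure. Around the enamine nitrogen it has C4-C7 with a bond order of 1.33 and N3-C4 with a bond order of 1.44. On the aldehyde side sits O11-C1 with a bond order of 1.30, and in the acid group O8-C6 with a bond order of 1.23.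

B: Which leaves the proton. What about its bond to O8?

A: The acid in the reactant has an H8-O8 separation of 0.98 Å at the reactant end of the path. The computed saddle point shows H8-O8 at 1.11 Å in the transition structure, with H8-O8 with a bond order of 0.53.

B: And on the receiving side?

A: The same structure gives O11-H8 with a bond order of 0.29. In the product that bond has an O11-H8 length of 0.99 Å in the path's last minimum. The saddle point itself has an O11-H8 length of 1.33 Å at the transition state. The forecast of 1.18 Å for O11-H8 was 0.15 Å too short. The potential was fitted to ωB97M-V with def2-TZVPD. To match DFT on similar steps, the energy of the saddle point was lowered by three tenths of a kcal/mol. The electronic energies contain no zero-point energy, and a hydrogen moves in this step. Not drawn is a hydrogen bond at all three points, from a hydrogen on nitrogen of the substrate to O11.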